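In `Cl[C:5]1=[C:6](Br)[O:8][C:10](=[O:9])[C:3]1=[O:1]>>[O+:9]#[C-:10].Cl[C:5]([C:6](Br)=[O:8])=[C:3]=[O:1]` the bonds that have to break are O8-C10 and C10-C3, and nothing has to be made between atoms that were not already neighbours. That is a short list for a reaction that changes the skeleton this much, so it pays to walk round the ring with the labels in hand.

The starting material, `[O:9]=[C:10]1[O:8][C:6](Br)=[C:5](Cl)[C:3]1=[O:1]`, is a five-membered ring of four carbons and one oxygen: C3, C5, C6, O8 and C10. C3 carries the ketone oxygen O1. C10 carries O9 and is also joined to the ring oxygen O8, so it is the carbonyl carbon of a cyclic ester. C5 bears the chlorine, C6 bears the bromine, and C5-C6 is the double bond of the ring.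

Both bonds that break end at C10, so C10 leaves the ring with its oxygen O9. That fragment is `[C-:10]#[O+:9]`, carbon monoxide, with a formal negative charge on C10 and a formal positive charge on O9. What stays behind is an open chain, and each of its two cut ends has to be repaired. At one end, C3 keeps O1 and C3-C5 rises to a double bond, which makes a ketene. At the other end, O8 stays on C6 and O8-C6 rises to a double bond, which makes an acid bromide. C5-C6 drops to a single bond between these two groups. The chlorine stays on C5 and the bromine stays on C6. The product is `O=C=C(Cl)C(=O)Br`. One ring has opened, and one molecule has become two.

How high is the pass between the ring and this pair of products?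

Each number in a solvent rests on single points at the gas-phase geometries, in electronic energy at B3LYP-D3(BJ)/def2-SVP, and is set against the gas phase; the barrier is counted from the minimum at the reactant end of the path; up to 0.5 kcal/mol counts as about the same. The calculation finds a barrier of 21.7 kcal/mol in the gas phase for this ring opening. In the conductor-like model acetonitrile raises the barrier by 1.7 kcal/mol and toluene raises it by 0.9 kcal/mol. In SMD acetonitrile raises the barrier by 2.3 kcal/mol and toluene raises it by 1.6 kcal/mol. The two continuum models part most for toluene: SMD gives a barrier 0.7 kcal/mol higher than the conductor-like model. By charge is meant the IAO charge. The labelled atoms are the ring atoms C3, C5, C6, O8 and C10 and the carbonyl oxygens O1 and O9; at them O8-C10 and C10-C3 break, O8-C6 rises to a double bond, C3-C5 rises to a double bond, C5-C6 drops to a single bond, and C10-O9 becomes a triple bond. Signs aside, the labelled atoms bear about as much charge at the transition state as at the reactant end of the path. In every 100 steps computed alike whose labelled atoms bear about as much charge, signs aside, at the transition state, acetonitrile in the conductor-like model lowers the barrier in 48, raises it in 17 and leaves it about the same in 35: this step belongs to the 17 with the higher barrier; in SMD acetonitrile raises this step's barrier.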